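What happens in `O=[C:2]=[C:4](F)F.CC[C:3]#[C:6]C(F)(F)F>>CC[C:3]1=[C:6](C(F)(F)F)[C:2](=O)[C:4]1(F)F`, and which of the two new bonds comes first?

Start with the drawing. Partner A is `O=[C:2]=[C:4](F)F`, which bears C2 and C4, and partner B is `CC[C:3]#[C:6]C(F)(F)F`, which bears C3 and C6. In partner A, C2 carries the oxygen and is double-bonded to C4, and C4 carries two fluorines. In partner B, C3 and C6 share a triple bond; C3 carries an ethyl group and C6 a trifluoromethyl group. Now compare the product: C4-C3 forms, C2-C6 forms, C4-C2 drops to a single bond and C6-C3 drops to a double bond. The product holds a four-membered ring. As drawn, from left to right, this step is a [2+2] cycloaddition of a ketene with an alkyne to a cyclobutenone.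

One convention for what comes next: by bond order is meant the Wiberg bond order in the IAO basis, by charge the IAO charge, at B3LYP-D3(BJ)/def2-SVP. Several questions are open. Do the new bonds grow through one transition state, or through an intermediate? Which of them has come further at the saddle point? Which partner gives electrons? How high is the barrier?

As for the route, the path runs in two stages through a single transition state, with no minimum between them. The saddle point has 2.84 Å for C4-C3 and 2.00 Å for C2-C6 at the transition state. Turning to the bonding there, the bond order of C4-C3 at the transition state, 0.08, is smaller than that of C2-C6, 0.32. In terms of progress, C2-C6 has covered 31% of the way to its product bond order at the transition state, and C4-C3 has covered 8% of the way to its product bond order. In the motion across the saddle, of the stretching of the two forming bonds in the imaginary mode, C2-C6 makes up 95%. As for the sequence, along the path C4-C3 lags behind C2-C6. On its place between the two ends, the transition state is early.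

Next, the electrons. Of the two orbital pairings across the partners, the gap from the HOMO of partner B to the LUMO of partner A at B3LYP-D3(BJ)/def2-SVP, 5.4 eV, is smaller than the gap from the HOMO of partner A to the LUMO of partner B at B3LYP-D3(BJ)/def2-SVP, 6.6 eV. As for the charge itself, partner B has given up 0.18 e of charge at the transition state.

Now the climb. Energies are given in electronic energy at ωB97M-V/def2-TZVP//B3LYP-D3(BJ)/def2-SVP in the gas phase and a barrier is counted from the complex of the two partners, unless something else is named. The calculation gives an 11.6 kcal/mol barrier at ωB97M-V/def2-TZVP//B3LYP-D3(BJ)/def2-SVP in the gas phase, in electronic energy, above the complex of the two partners. And where does the step end? It ends with a -70.8 kcal/mol reaction energy at ωB97M-V/def2-TZVP//B3LYP-D3(BJ)/def2-SVP in the gas phase, in electronic energy, between the minima at the two ends of the path.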